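Bonds first. In `CC[C:7](=[O:8])[C:2](C)=[C:3](C)[CH3:6]>>CC/[C:7]([OH:8])=[C:2](\C)[C:3](C)=[CH2:6]`, H6-O8 has to form and H6-C6 has to break. I read the chain off the drawing. C6 is a methyl carbon on C3. C3 is double-bonded to C2. C2 is joined to C7. C7 carries O8 as its carbonyl oxygen. The line from C6 to O8 runs through C3, C2 and C7. In the reactant, C6 holds three hydrogens, H6 among them, and O8 holds none. H6 sits on C6 in the reactant and on O8 in the product. That is the one hydrogen that moves.

Now the skeleton. C6-C3 rises to a double bond. C3-C2 drops to a single bond. C2-C7 rises to a double bond. C7-O8 drops to a single bond. I write that down and move on. The ethyl group on C7 stays as drawn. So does the methyl group on C2, and so does the second methyl group on C3. Both sides are neutral as drawn.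

As drawn, from left to right, this step is a [1,5] sigmatropic shift of hydrogen from a methyl group, cis to the carbonyl group, to the oxygen of an enone or enal, giving a dienol.

That leaves the path itself, which the drawing cannot give me. I take the reactant end as my start and follow the path forward from there. I need a footing for the numbers. Energies are given in electronic energy at B3LYP-D3(BJ)/def2-SVP in the gas phase and a barrier is counted from the minimum at the reactant end of the path, unless something else is named. The bond orders are of Wiberg's kind, in the IAO basis and the charges are IAO charges.

I look at H6 and its two partners, C6 and O8. 5% into the stretch of the path in which the bonds change, the electronic energy at B3LYP-D3(BJ)/def2-SVP in the gas phase stands at 9.1 kcal/mol above the minimum at the reactant end of the path; H6-O8 is 1.80 Å long (bond order 0.05), H6-C6 is 1.10 Å long (0.88).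

Where does the transition state lie? 44% of the stretch of the path in which the bonds change lies before the transition state. Early or late is judged here by the bond orders: on average the two forming and breaking bonds have come 55% of their way at the transition state (early under 40%, late over 60%), which makes it central; the place on the way, in per cent of the stretch, is a second measure. Along the path the bonds change in one stage.

How high is it? The calculation gives a 26.7 kcal/mol barrier at B3LYP-D3(BJ)/def2-SVP in the gas phase, in electronic energy, above the minimum at the reactant end of the path. Beside it stands a 29.3 kcal/mol barrier at ωB97M-V/def2-TZVP//B3LYP-D3(BJ)/def2-SVP in the gas phase, in electronic energy, above the minimum at the reactant end of the path.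

On to H6-O8 and H6-C6 once more. 94% into the stretch of the path in which the bonds change, the electronic energy at B3LYP-D3(BJ)/def2-SVP in the gas phase stands at 16.4 kcal/mol above the minimum at the reactant end of the path; H6-O8 is 0.98 Å long (bond order 0.76), H6-C6 is 1.86 Å long (0.08).

At 94% of that stretch the path is not yet at its end: the energy there lies 5.0 kcal/mol above the minimum at the product end of the path. The step has an 11.4 kcal/mol reaction energy at B3LYP-D3(BJ)/def2-SVP in the gas phase, in electronic energy, between the minima at the two ends of the path.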